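`Cl/[CH:3]=[CH:7]/[CH:2]=[CH2:4].C=CC(=O)[CH:8]=[CH2:5]`

Chlorine sits on C3, an end carbon of the diene `Cl/[CH:3]=[CH:7]/[CH:2]=[CH2:4]`, and C3 carries one hydrogen as well. The other end of the diene, C4, is a methylene end with no group on it. The inner carbons C7 and C2 link those two ends and bear hydrogen alone. The partner, `C=CC(=O)[CH:8]=[CH2:5]`, is a ketone with a vinyl group on each side of its carbonyl. One of these vinyl groups reacts: its double bond is C8-C5, with the carbonyl carbon attached to C8 and hydrogen alone on the methylene end C5. Two bonds form between the molecules: C3-C5 joins the chlorine-bearing carbon to that methylene end, and C4-C8 joins the diene's methylene end to the carbon that bears the carbonyl. Inside the diene, C7-C3 and C4-C2 drop to single bonds and C2-C7 rises to a double bond. In the ketone, C8-C5 drops to a single bond. The product, `C=CC(=O)[C@@H:8]1[CH2:4][CH:2]=[CH:7][C@H:3](Cl)[CH2:5]1`, has a new six-membered carbon ring in which C3 holds the chlorine, C8 holds the carbonyl group, and C4 and C5 are ring methylene groups.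

The numbers of 31 reactions of our own computing, each, as drawn, a Diels-Alder reaction, stand together on a card (a summary in numbers, counted over reactions of one class) of this reaction's class; they all pair a 1-substituted open-chain diene with a monosubstituted alkene; of each the card counts the path that puts the dienophile's carbonyl, cyano or nitro group on its double bond endo (under the diene, towards its two inner carbons) and places the carbon that bears it 1,3 to the diene's substituted carbon on the new ring. All energies here are electronic, at ωB97M-V/def2-TZVP//B3LYP-D3(BJ)/def2-SVP in the gas phase, and a barrier is measured from the separated molecules. On the card the middle eight tenths of the barriers run from 14.6 kcal/mol to 22.4 kcal/mol, around a median of 18.5 kcal/mol. As an estimate for a member left out, the median of the others has a mean absolute error of 3.6 kcal/mol; for 10% of the members it lies within two kcal/mol. The estimate for this reaction is 18.6 kcal/mol: the median of the members beside it. 15.4 kcal/mol is the barrier from this reaction's own calculation. This barrier lies inside the span in which eight of ten of the card's barriers lie. The estimate stands 3.2 kcal/mol too high, which is about as large as the 3.6 kcal/mol that the card errs by on the mean. The card tells the two forming bonds by their length: in each of its reactions the shorter one and the longer one; at the saddle point, for the shorter forming bond (C3-C5 here) eight of ten of the card's reactions have 2.06 Å to 2.15 Å, the card estimates 2.11 Å, and the calculation gives 2.10 Å; for the longer forming bond (C4-C8 here) eight of ten of the card's reactions have 2.33 Å to 2.52 Å, the card estimates 2.42 Å, and the calculation gives 2.44 Å.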